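`COC(=O)[C:5]1=[C:6](c2ccccc2F)[N:9](C)[C:3](=[O:7])[C:10]1=[O:2]>>COC(=O)[C:5](/[C:6](c1ccccc1F)=[N:9]/C)=[C:10]=[O:2].[C-:3]#[O+:7]`

`COC(=O)[C:5]1=[C:6](C(C)C)[N:9](C)[C:3](=[O:7])[C:10]1=[O:2]>>COC(=O)[C:5](/[C:6](C(C)C)=[N:9]/C)=[C:10]=[O:2].[C-:3]#[O+:7]`

Read from left to right, both reactions drawn here are of one class: each is a loss of carbon monoxide from a pyrrole-2,3-dione to an imidoylketene.

In both the 2-fluorophenyl member and the isopropyl member, the reactant is a five-membered ring of four carbons and one nitrogen, with two neighbouring ring carbonyl groups. Around that ring the labels run C5, C6, N9, C3, C10 and back to C5. C5 and C6 are joined by a double bond; C5 carries the methyl ester group, N9 carries a methyl group, and C3 and C10 are the carbonyl carbons, bearing O7 and O2. The same two bonds break in both members, N9-C3 and C3-C10, and no new bond forms. C3 departs with O7 as carbon monoxide, and C3-O7 rises to a triple bond. In the open chain that remains, N9-C6 rises to a double bond, C5-C6 drops to a single bond and C10-C5 rises to a double bond. The products are carbon monoxide and an imidoylketene, in which C5 bears the ester group and the ketene unit of C10 and O2, and C6 is the imine carbon. The one group changed stands on C6: the 2-fluorophenyl member has there a benzene ring with fluorine on the carbon next to the point of attachment, and the isopropyl member has a three-carbon group bonded through its central carbon. C6 is an end of neither broken bond. It is bonded to N9, an end of N9-C3, and it is an end of N9-C6 and C5-C6.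

The numbers compared are electronic energies in the gas phase; the geometries come from B3LYP-D3(BJ)/def2-SVP for both levels; for either member a barrier is the height above the reactant at its lowest located minimum; no lower barrier is named where the two lie within 1.0 kcal/mol.

At B3LYP/def2-SVP the barrier is 46.3 kcal/mol for the 2-fluorophenyl member and 50.2 kcal/mol for the isopropyl member: the two lie 3.9 kcal/mol apart, and the 2-fluorophenyl member has the lower barrier.

At B3LYP-D3(BJ)/def2-SVP the calculation gives 45.4 kcal/mol for the 2-fluorophenyl member and 49.7 kcal/mol for the isopropyl member; between the two lies a gap of 4.3 kcal/mol, the 2-fluorophenyl member being the lower.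

The 2-fluorophenyl member's barrier moves by -0.9 kcal/mol from B3LYP/def2-SVP to B3LYP-D3(BJ)/def2-SVP, the isopropyl member's by -0.5 kcal/mol; the gap, the isopropyl member's barrier less the 2-fluorophenyl member's, goes from +3.9 kcal/mol to +4.3 kcal/mol: a move of 0.4 kcal/mol.

Among 202 counted pairs that 139 reactions of the class form, a gap moves by 0.2 kcal/mol in the median where a barrier moves by 0.6 kcal/mol (sizes alone), and by 0.3 kcal/mol or less in eight pairs of ten; among the 143 pairs with a called gap at B3LYP/def2-SVP the order is the same at B3LYP-D3(BJ)/def2-SVP for 136, the other way round for none and too close to call for 7; this pair is one of those counted.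

With a further pair of the class in view, carry the gap over from B3LYP/def2-SVP to B3LYP-D3(BJ)/def2-SVP unchanged and allow 0.3 kcal/mol, which covers eight cases of ten; a single barrier is another matter: its median move, 0.6 kcal/mol, is at least twice the gap's, 0.2 kcal/mol; these numbers leave aside how near either level comes to the truth.

The gap of this pair moves by 0.4 kcal/mol, which lies beyond the 0.3 kcal/mol of eight in ten; the pair's order holds: the 2-fluorophenyl member has the lower barrier at B3LYP/def2-SVP and at B3LYP-D3(BJ)/def2-SVP.

How often such an estimate holds was counted on some computed cases of the class; for further cases it may hold less often.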